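The forecaster had the two drawn molecules, the list of bonds that change, and the method to be used; it had no energy, no length and no bond order from the calculation. The drawings already say a good deal. To fix the names, partner A is `C=C[C:3]#[N+:1][O-:2]`, which bears N1, O2 and C3, and partner B is `C[C:9](C)=[CH:7]Cl`, which bears C7 and C9. The whole change is `C=C[C:3]#[N+:1][O-:2].C[C:9](C)=[CH:7]Cl>>C=C[C:3]1=[N:1][O:2][C:9](C)(C)[C@H:7]1Cl`. C3 carries a vinyl group, C7 carries the chlorine and one hydrogen, and C9 carries two methyl groups. C3-C7 forms and O2-C9 forms, so a ring of five atoms closes, and the product is `C=CC1=NOC(C)(C)[C@H]1Cl`.

From this the forecaster reasoned toward a barrier. It thought that the vinyl group on the dipole carbon would steady the starting material and the transition state alike, so that its help would be slight. The chlorine was thought to suit the addition, while the two methyl groups were expected to make the approach costlier. The forecaster judged that the alkene would be a poor electronic partner for this dipole. The barrier should therefore come out somewhat above that of an addition to a plain terminal alkene.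

On geometry, the forecaster expected both new bonds to be still long at the transition state. It reasoned that the carbon with chlorine would be easier to reach than the carbon with two methyl groups, so the carbon-carbon distance should be the shorter of the two. The forecaster argued that bond making would be incomplete and the partners not much bent, and it expected the ring closure to release energy, so the transition state should lie early.

Now the geometry of the saddle point. The optimised structure has C3-C7 measuring 2.19 Å at the transition state. The forecast of 2.18 Å for C3-C7 is 0.01 Å shorter than the calculated value and counts as a hit. The other new contact appears as O2-C9 measuring 2.36 Å. For this oxygen-carbon distance, the forecast of 2.45 Å for O2-C9 is 0.09 Å longer than the calculated value and counts as a hit. At the far end of the reaction one finds C3-C7 measuring 1.50 Å at the product end of the path and O2-C9 measuring 1.46 Å.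

How far have the bonds come at the saddle point? A word on definitions: the charges are IAO charges and the bond orders are of Wiberg's kind, in the IAO basis, at B3LYP-D3(BJ)/def2-SVP. By that count C3-C7 stands at 31% of its change in bond order at the transition state, and O2-C9 stands at 22% of its change in bond order. Over the pair, the two forming bonds have made 26% of their change in bond order on average. As to where the saddle point lies on the path, the blind forecast that the transition state would be early holds: the saddle point is early.

That leaves the energies, and for these barriers are counted from the separated molecules; unless something else is named they are given in electronic energy, in the gas phase, at ωB97M-V/def2-TZVP//B3LYP-D3(BJ)/def2-SVP. Bending the two molecules has its price: the electronic distortion energy of partner B at B3LYP-D3(BJ)/def2-SVP in the gas phase, 6.7 kcal/mol, is smaller than that of partner A, 20.1 kcal/mol. Against this stands an electronic interaction energy of -16.3 kcal/mol between the two distorted partners at the transition state at B3LYP-D3(BJ)/def2-SVP in the gas phase. The ring closure as a whole comes with a reaction energy of -51.1 kcal/mol in electronic energy between the separate, relaxed molecules of the two sides at ωB97M-V/def2-TZVP//B3LYP-D3(BJ)/def2-SVP in the gas phase. At the level of the geometry the calculation gives a barrier of 10.6 kcal/mol in electronic energy above the separated molecules at B3LYP-D3(BJ)/def2-SVP in the gas phase. The refined energy yields a barrier of 15.5 kcal/mol in electronic energy above the separated molecules at ωB97M-V/def2-TZVP//B3LYP-D3(BJ)/def2-SVP in the gas phase. On that height, the blind forecast of 15.5 kcal/mol for the barrier in electronic energy above the separated molecules at ωB97M-V/def2-TZVP//B3LYP-D3(BJ)/def2-SVP in the gas phase is exactly the calculated value and counts as a hit.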